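`C[C@@H:5]1[CH:3]=[C:7](C(=O)C(F)(F)F)[CH2:2][N:4]=[N:8]1`

Student: When the group on C7 of this ring is changed from 4-fluorophenyl to trifluoroacetyl, what happens to the loss of dinitrogen?

Tutor: Let us begin with the drawings: `C[C@@H:5]1[CH:3]=[C:7](C(=O)C(F)(F)F)[CH2:2][N:4]=[N:8]1` for the trifluoroacetyl member and `C[C@@H:5]1[CH:3]=[C:7](c2ccc(F)cc2)[CH2:2][N:4]=[N:8]1` for the 4-fluorophenyl member. Each is a six-membered ring with two nitrogen atoms side by side and a methyl group on a ring carbon. Going round the ring you meet C5, which bears the methyl group, then C3, C7, C2, N4 and N8. The two bonds that break are C2-N4 and C5-N8, and the two nitrogen atoms leave as dinitrogen. C5-C3 and C7-C2 rise to double bonds, N4-N8 rises to a triple bond, and C3-C7 drops to a single bond. The varied group stands on C7. That atom holds no bond to nitrogen, yet it is the direct neighbour of C2, which loses its bond to N4.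

What could one expect from that? The forecaster reasoned that the trifluoroacetyl group would pull electron density out of the loosening ring more effectively than an aryl ring. It reasoned that this group should also stabilise the partly formed enone-like fragment on the C7-C2 side. The forecaster expected the trifluoroacetyl member to have the lower barrier. It guessed a figure for the gap between the two barriers, and it reasoned that both groups would conjugate and that the loss of dinitrogen would dominate the reaction.

What follows is electronic energy at ωB97M-V/def2-TZVP on geometries from B3LYP-D3(BJ)/def2-SVP in the gas phase wherever nothing else is named, with each barrier counted from the reactant at its lowest located minimum. On the direction of the effect, the blind forecast that the trifluoroacetyl member would have the lower barrier holds: the barrier in electronic energy above the reactant at its lowest located minimum at ωB97M-V/def2-TZVP//B3LYP-D3(BJ)/def2-SVP in the gas phase for the trifluoroacetyl member, 16.2 kcal/mol, is lower than that for the 4-fluorophenyl member, 18.2 kcal/mol. The blind forecast of 1.5 kcal/mol for the gap by which the trifluoroacetyl member would lie below the other, both barriers taken in electronic energy above the reactant at its lowest located minimum at ωB97M-V/def2-TZVP//B3LYP-D3(BJ)/def2-SVP in the gas phase, came out 0.5 kcal/mol too small, which counts as a hit. Going across the pair, the barrier in electronic energy above the reactant at its lowest located minimum at ωB97M-V/def2-TZVP//B3LYP-D3(BJ)/def2-SVP in the gas phase of the 4-fluorophenyl member lies 2.0 kcal/mol above that of the trifluoroacetyl member.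

Now to the transition states, one bond at a time. Bond orders are Wiberg bond orders in the IAO basis, at B3LYP-D3(BJ)/def2-SVP. The varied group stands next to C2. The bond to ask about now is C2-N4. In the calculation, the share of its change in bond order that C2-N4 has made at the transition state of the 4-fluorophenyl member, 43%, is larger than that at the transition state of the trifluoroacetyl member, 32%. The other breaking bond sits at C5, two bonds away from C7. There, the share of its change in bond order that C5-N8 has made at the transition state of the 4-fluorophenyl member, 41%, is smaller than that at the transition state of the trifluoroacetyl member, 49%. Inside a single member, at the transition state of the 4-fluorophenyl member, C2-N4 and C5-N8 are about equally far along. The mean share of their change in bond order that the two breaking bonds have made at the transition state of the trifluoroacetyl member, 40%, and that at the transition state of the 4-fluorophenyl member, 42%, are about the same. As for how evenly the two bonds break, the synchronicity at the transition state of the trifluoroacetyl member, 0.79, is smaller than that at the transition state of the 4-fluorophenyl member, 0.98. The transition state is central in both members.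

At the end of the step, the reaction energy in electronic energy between the separate, relaxed molecules of the two sides at ωB97M-V/def2-TZVP//B3LYP-D3(BJ)/def2-SVP in the gas phase for the trifluoroacetyl member, -33.1 kcal/mol, and that for the 4-fluorophenyl member, -33.1 kcal/mol, are about the same. For the same two reactions, the barrier in electronic energy above the reactant at its lowest located minimum at B3LYP-D3(BJ)/def2-SVP in the gas phase for the 4-fluorophenyl member, 14.4 kcal/mol, is higher than that for the trifluoroacetyl member, 12.0 kcal/mol.

Does the barrier go along with the share of change in C2-N4 here?

In this pair the lower barrier in electronic energy above the reactant at its lowest located minimum at ωB97M-V/def2-TZVP//B3LYP-D3(BJ)/def2-SVP in the gas phase goes with the smaller share of its change in bond order that C2-N4 has made at the transition state.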